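Take the bonds that have to be made and broken in `CC(C)C[CH2:1][CH2:8][S@@+:7](C)[CH2-:9]>>C[S:7][CH3:9].CC(C)C[CH:1]=[CH2:8]`: H1-C9 forms, while H1-C1 and C8-S7 break. Where do those atoms sit? Read the left side, `CC(C)C[CH2:1][CH2:8][S@@+:7](C)[CH2-:9]`: S7 bears the formal positive charge, C9 beside it bears the formal negative charge, and C8 links S7 to C1, which carries H1. So H1 has to pass from C1 to C9, and S7 parts from C8. What stays behind on the carbon chain? C1-C8 rises to a double bond. That gives you the alkene `C=CCC(C)C`, and the sulfur leaves as the sulfide `C[S:7][CH3:9]`, in which C9 is a methyl group.

As drawn, from left to right, this step is an alpha',beta elimination of a free sulfonium ylide over five centres, the ylide carbon taking the beta hydrogen, giving an alkene and a sulfide.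

Three questions are open. How high is the saddle point? How much energy separates the two sides? And how far do those numbers differ from one level to the next? The saddle point and the minima on both sides were optimised at B3LYP-D3(BJ)/def2-SVP, and every other level you meet here is a single point on those structures. Here the level is B3LYP-D3(BJ)/def2-SVP in the gas phase, energies are told in electronic energy and a barrier is measured from the reactant at its lowest located minimum, save where something else is named.

So how high is it? On this path the reactant has to cross an 11.4 kcal/mol barrier in electronic energy above the reactant at its lowest located minimum at B3LYP-D3(BJ)/def2-SVP in the gas phase. And the two sides? The step carries a reaction energy of -31.3 kcal/mol in electronic energy between the separate, relaxed molecules of the two sides at B3LYP-D3(BJ)/def2-SVP in the gas phase.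

Now keep the functional and swap the basis set. There you meet a 15.0 kcal/mol barrier in electronic energy above the reactant at its lowest located minimum at B3LYP-D3(BJ)/def2-TZVP//B3LYP-D3(BJ)/def2-SVP in the gas phase. The step now carries a reaction energy of -29.1 kcal/mol in electronic energy between the separate, relaxed molecules of the two sides at B3LYP-D3(BJ)/def2-TZVP//B3LYP-D3(BJ)/def2-SVP in the gas phase. What is the shift? From B3LYP-D3(BJ)/def2-SVP to B3LYP-D3(BJ)/def2-TZVP//B3LYP-D3(BJ)/def2-SVP the barrier, counted from the reactant at its lowest located minimum, rises by 3.6 kcal/mol; both barriers are in electronic energy in the gas phase.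

Next, swap the functional and go back to the first basis set. This time the path crosses a 12.7 kcal/mol barrier in electronic energy above the reactant at its lowest located minimum at PBE0-D3(BJ)/def2-SVP//B3LYP-D3(BJ)/def2-SVP in the gas phase. For the two sides you get a reaction energy of -26.7 kcal/mol in electronic energy between the separate, relaxed molecules of the two sides at PBE0-D3(BJ)/def2-SVP//B3LYP-D3(BJ)/def2-SVP in the gas phase. From B3LYP-D3(BJ)/def2-SVP to PBE0-D3(BJ)/def2-SVP//B3LYP-D3(BJ)/def2-SVP the barrier, counted from the reactant at its lowest located minimum, rises by 1.3 kcal/mol; both barriers are in electronic energy in the gas phase.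

What about this functional with the second basis set? The saddle point now stands at a 16.3 kcal/mol barrier in electronic energy above the reactant at its lowest located minimum at PBE0-D3(BJ)/def2-TZVP//B3LYP-D3(BJ)/def2-SVP in the gas phase. The two sides come out with a reaction energy of -23.8 kcal/mol in electronic energy between the separate, relaxed molecules of the two sides at PBE0-D3(BJ)/def2-TZVP//B3LYP-D3(BJ)/def2-SVP in the gas phase. From B3LYP-D3(BJ)/def2-SVP to PBE0-D3(BJ)/def2-TZVP//B3LYP-D3(BJ)/def2-SVP the barrier, counted from the reactant at its lowest located minimum, rises by 4.9 kcal/mol; both barriers are in electronic energy in the gas phase.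

Two levels remain, and each has a functional of its own. The first of them brings a 15.2 kcal/mol barrier in electronic energy above the reactant at its lowest located minimum at ωB97X-D/def2-SVP//B3LYP-D3(BJ)/def2-SVP in the gas phase. Across the step you find a reaction energy of -31.6 kcal/mol in electronic energy between the separate, relaxed molecules of the two sides at ωB97X-D/def2-SVP//B3LYP-D3(BJ)/def2-SVP in the gas phase. From B3LYP-D3(BJ)/def2-SVP to ωB97X-D/def2-SVP//B3LYP-D3(BJ)/def2-SVP the barrier, counted from the reactant at its lowest located minimum, rises by 3.8 kcal/mol; both barriers are in electronic energy in the gas phase.

And the last one? Here you read a 15.3 kcal/mol barrier in electronic energy above the reactant at its lowest located minimum at M06-2X/6-31G(d)//B3LYP-D3(BJ)/def2-SVP in the gas phase. The step comes with a reaction energy of -34.6 kcal/mol in electronic energy between the separate, relaxed molecules of the two sides at M06-2X/6-31G(d)//B3LYP-D3(BJ)/def2-SVP in the gas phase. From B3LYP-D3(BJ)/def2-SVP to M06-2X/6-31G(d)//B3LYP-D3(BJ)/def2-SVP the barrier, counted from the reactant at its lowest located minimum, rises by 3.9 kcal/mol; both barriers are in electronic energy in the gas phase.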